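Question: for the step `c12O[C@H](Cc1cc(/C=C1\OC(C(c3c([c:9]c(c(CC=C(C)C)c3)O)OC[CH:5]=[CH2:8])=C1O)=O)cc2)C(C)(C)O>>CC(=CCc1cc(C2=C(O)/C(=C/c3ccc4O[C@H](Cc4c3)C(C)(O)C)OC2=O)c2OC[CH:5][CH2:8][c:9]2c1O)C`, which bonds change, what does the transition state look like, and how large is the barrier?

Answer. The reacting ring atom is C9, the radical carbon of the benzene ring. One neighbour of C9 bears the hydroxy group, and the other bears the allyloxy oxygen. The ring carbon beyond the hydroxy carbon carries a prenyl chain, and the ring carbon beyond the allyloxy carbon carries a five-membered lactone ring. From the oxygen, a methylene group leads to C5, which is double-bonded to C8. C8 bears two hydrogens and nothing else, while C5 bears one hydrogen and that methylene group.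

Comparing the two drawings, C8-C9 forms and C8-C5 becomes single. In the product, the radical centre sits on C5. In kind, the step is an attack of an aryl radical on an allyl group that closes a six-membered ring.

How long is the forming C8-C9 bond at the transition state, and how far has C8-C5 stretched from its length in the reactant? The reactant has C8-C5 of length 1.32 Å at the reactant end of the path. The transition state has C8-C9 at 2.35 Å at the saddle and a C8-C5 distance of 1.34 Å at the saddle point. The product has C8-C9 of length 1.51 Å at the end of the path and a C8-C5 distance of 1.48 Å at the path's product end.

What is the barrier, and where does the energy of the step finish? OrbMol v2 (a neural network potential) supplied both geometries and energies. For the energies, gas-phase electronic energy is meant, measured from the minimum at the start of the path. The ring closure has a barrier that comes to 6.1 kcal/mol. It comes with a -41.5 kcal/mol reaction energy between the path's two minima. The barrier belongs to one initial conformer. The potential was trained to match ωB97M-V/def2-TZVPD.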